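How far does the barrier of this ring closure move when the group on the aldehyde carbon changes from acetoxymethyl to difluoromethyl?

Let us go slowly and begin with the drawing: `CS/[CH:6]=[CH:1]/[CH:2]=[CH2:8].FC(F)[CH:5]=[O:4]>>CS[C@@H:6]1[CH:1]=[CH:2][CH2:8][O:4][C@@H:5]1C(F)F`. The diene `[CH2:8]=[CH:2]/[CH:1]=[CH:6]/SC` carries a methylthio group on C6, one of its end carbons, while its other end, C8, is a bare methylene. The aldehyde `[O:4]=[CH:5]C(F)F` carries the difluoromethyl group on C5, right beside the carbonyl oxygen O4. The other member uses `CC(=O)OC[CH:5]=[O:4]`, with the acetoxymethyl group at that same place and the same labels throughout. Two bonds form, C6-C5 and C8-O4. The varied group therefore sits directly on an atom that takes a new bond. Around the new ring, C1-C2 rises to a double bond, and C1-C6, C2-C8 and C5-O4 drop to single bonds.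

Before any calculation, what could one say from these structures? The forecaster reasoned that the sulfur would push density into the diene. It assumed that the aldehyde would be the electron-poor partner. The forecaster argued that anything making C5 more electrophilic would lower the barrier. Two fluorines should pull harder on the carbonyl than a single ester oxygen reached through a methylene. The forecaster expected the difluoromethyl member to have the lower barrier, and it guessed how wide the gap would be.

What follows is electronic energy at ωB97M-V/def2-TZVP on geometries from B3LYP-D3(BJ)/def2-SVP in the gas phase, with each barrier counted from the separated molecules, wherever nothing else is named. On the two barriers, the blind forecast that the difluoromethyl member would have the lower barrier holds: the barrier in electronic energy above the separated molecules at ωB97M-V/def2-TZVP//B3LYP-D3(BJ)/def2-SVP in the gas phase for the difluoromethyl member, 21.9 kcal/mol, is lower than that for the acetoxymethyl member, 24.1 kcal/mol. From one member to the other, the barrier in electronic energy above the separated molecules at ωB97M-V/def2-TZVP//B3LYP-D3(BJ)/def2-SVP in the gas phase of the difluoromethyl member lies 2.2 kcal/mol below that of the acetoxymethyl member. The blind forecast of 2.5 kcal/mol for the gap by which the difluoromethyl member would lie below the other, both barriers taken in electronic energy above the separated molecules at ωB97M-V/def2-TZVP//B3LYP-D3(BJ)/def2-SVP in the gas phase, came out 0.3 kcal/mol too large, which counts as a hit.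

Now we can look inside each member's transition state. The difluoromethyl member passes through an endo transition state whose reacting atoms form a ring of six, and the acetoxymethyl member has an endo transition state with a ring of six as well. Charges are IAO charges and bond orders are Wiberg bond orders in the IAO basis, at B3LYP-D3(BJ)/def2-SVP.

The varied group stands on C5. The charge on that atom is the thing to look at next. At this point of the path, the charge on C5 at the transition state of the acetoxymethyl member, 0.15 e, is more positive than that at the transition state of the difluoromethyl member, 0.10 e. Now take the two new bonds and the remaining reacting atoms: the two members are about the same in the share of its change in bond order that C6-C5 has made, the share of its change in bond order that C8-O4 has made, the charge on C6, the charge on C8 and the charge on O4, all at the transition state. As for the position along the path, the transition state is central in both members.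

Then we come to where the step ends, with both products formed: the reaction energy in electronic energy between the separate, relaxed molecules of the two sides at ωB97M-V/def2-TZVP//B3LYP-D3(BJ)/def2-SVP in the gas phase for the acetoxymethyl member, -28.6 kcal/mol, is higher than that for the difluoromethyl member, -33.1 kcal/mol. One pair of barriers remains for you to set beside the pair we began with: the barrier in electronic energy above the separated molecules at B3LYP-D3(BJ)/def2-SVP in the gas phase for the difluoromethyl member, 14.2 kcal/mol, is lower than that for the acetoxymethyl member, 16.9 kcal/mol.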